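`C[C@@:7]12CC[C@@H:8]([CH:4]=[N:3]1)[N:2]=[N:9]2`

A: Start with what both reactions share. The core is a bridged bicycle with a methyl group on the bridgehead C7 and a hydrogen on the bridgehead C8. One bridge between these two carbons runs through N9 and N2, a second through N3 and C4, and a third through two ring carbons. Here is the hydrogen member as drawn: `C[C@@:7]12CC[C@@H:8]([CH:4]=[N:3]1)[N:2]=[N:9]2>>C[C:7]1=[N:3][CH:4]=[CH:8]CC1.[N:2]#[N:9]`.

B: Which bonds change?

A: C7-N9 breaks and N2-C8 breaks. C7-N3 rises to a double bond, C8-C4 rises to a double bond, and C4-N3 drops to a single bond. N2 and N9 leave as `N#N`. What stays behind is `CC1=NC=CCC1`, a ring of six atoms.

B: And the one change between the two reactions?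

A: The pentafluoroethyl member starts from `C[C@@:7]12[C@@H](C(F)(F)C(F)(F)F)C[C@@H:8]([CH:4]=[N:3]1)[N:2]=[N:9]2`. Its group stands on the ring carbon bonded to C7, where the hydrogen member carries a hydrogen. That carbon neither makes nor breaks a bond in the step, but it stands next to a reacting atom, and C8 lies further off.

B: Then several things are open. What happens to the barrier? Does the group reach C7-N9 alone, or N2-C8 as well? Does the step end anywhere new?

A: Take the barrier now. Unless something else is named, an energy here is an electronic energy at ωB97M-V/def2-TZVP on geometries from B3LYP-D3(BJ)/def2-SVP in the gas phase, and a barrier is counted from the reactant at its lowest located minimum. In the calculation, from the hydrogen member to the pentafluoroethyl member the barrier in electronic energy above the reactant at its lowest located minimum at ωB97M-V/def2-TZVP//B3LYP-D3(BJ)/def2-SVP in the gas phase goes down by 1.3 kcal/mol, from 10.8 kcal/mol to 9.5 kcal/mol.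

B: Now the transition states. C7-N9 is the bond beside the new group. Which has come further in each member, C7-N9 or N2-C8?

A: One convention for that: by bond order is meant the Wiberg bond order in the IAO basis, by charge the IAO charge, at B3LYP-D3(BJ)/def2-SVP. N2-C8 and C7-N9 are about equally far along at the transition state of the hydrogen member. Turning to the other member, at the transition state of the pentafluoroethyl member, C7-N9 and N2-C8 are about equally far along.

B: Where on the path do these saddle points stand?

A: The transition state is early in both members.

B: What about each bond taken across the pair, and the charges on the four atoms that lose a bond?

A: Set side by side, the two members are about the same in the share of its change in bond order that C7-N9 has made, the share of its change in bond order that N2-C8 has made, the charge on C7, the charge on N9, the charge on N2 and the charge on C8, all at the transition state.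

B: And where does each step end, once the ring and the departing nitrogen molecule have parted?

A: At that end, the reaction energy in electronic energy between the separate, relaxed molecules of the two sides at ωB97M-V/def2-TZVP//B3LYP-D3(BJ)/def2-SVP in the gas phase for the pentafluoroethyl member, -35.8 kcal/mol, is lower than that for the hydrogen member, -34.3 kcal/mol.

B: What does the method used for the geometries give for the two barriers?

A: The barrier in electronic energy above the reactant at its lowest located minimum at B3LYP-D3(BJ)/def2-SVP in the gas phase for the hydrogen member, 7.1 kcal/mol, and that for the pentafluoroethyl member, 6.1 kcal/mol, are about the same.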